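`C1CC1[C:5]([CH:4]=[CH2:9])=[CH2:2].C[N:6]=[O:1]`

I start with the bonds. C2-N6 forms and C9-O1 forms. Inside the carbon chain, C2-C5 drops to a single bond, C4-C9 drops to a single bond, and C5-C4 rises to a double bond. N6-O1 drops to a single bond as well.

Now the molecules. The diene is `[CH2:9]=[CH:4][C:5](=[CH2:2])C1CC1`, and it carries a cyclopropyl ring on C5. Its partner is `C[N:6]=[O:1]`, a methyl group on N6 and a double bond to O1. The two ends of the diene, C2 and C9, meet the two atoms of that double bond. The product is `C[N:6]1[CH2:2][C:5](C2CC2)=[CH:4][CH2:9][O:1]1`, a ring that holds N6 and O1 side by side. At the saddle point the reacting atoms form a ring of six atoms, and the approach is endo. The saddle point and the minima on both sides were optimised at B3LYP-D3(BJ)/def2-SVP. Every other level is a single point on those structures.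

I need a convention before any energy: barriers are counted from the separated molecules; unless something else is named they are given in electronic energy, in the gas phase, at B3LYP-D3(BJ)/def2-SVP.

What is open? How high is the barrier at the geometry's own level? What does each other level do to it?

I take the shifts in order of the names. I leave out the dispersion term and keep the basis set: in electronic energy in the gas phase, the change from B3LYP-D3(BJ)/def2-SVP to B3LYP/def2-SVP//B3LYP-D3(BJ)/def2-SVP raises the barrier, counted from the separated molecules, by 6.7 kcal/mol. I put the term back and turn to the other basis set: in electronic energy in the gas phase, the change from B3LYP-D3(BJ)/def2-SVP to B3LYP-D3(BJ)/def2-TZVP//B3LYP-D3(BJ)/def2-SVP raises the barrier, counted from the separated molecules, by 3.9 kcal/mol. Next level on my list: in electronic energy in the gas phase, the change from B3LYP-D3(BJ)/def2-SVP to M06-2X/def2-TZVP//B3LYP-D3(BJ)/def2-SVP raises the barrier, counted from the separated molecules, by 8.1 kcal/mol. And the one that remains: in electronic energy in the gas phase, the change from B3LYP-D3(BJ)/def2-SVP to ωB97M-V/def2-TZVP//B3LYP-D3(BJ)/def2-SVP raises the barrier, counted from the separated molecules, by 9.7 kcal/mol.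

Now the barriers themselves, same order. At the geometry's own level the calculation finds a barrier in electronic energy above the separated molecules at B3LYP-D3(BJ)/def2-SVP in the gas phase that comes to 2.8 kcal/mol. Then comes a barrier in electronic energy above the separated molecules at B3LYP/def2-SVP//B3LYP-D3(BJ)/def2-SVP in the gas phase that comes to 9.5 kcal/mol. After it stands a barrier in electronic energy above the separated molecules at B3LYP-D3(BJ)/def2-TZVP//B3LYP-D3(BJ)/def2-SVP in the gas phase that comes to 6.7 kcal/mol. The fourth entry is a barrier in electronic energy above the separated molecules at M06-2X/def2-TZVP//B3LYP-D3(BJ)/def2-SVP in the gas phase that comes to 10.9 kcal/mol. The fifth is a barrier in electronic energy above the separated molecules at ωB97M-V/def2-TZVP//B3LYP-D3(BJ)/def2-SVP in the gas phase that comes to 12.5 kcal/mol.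

The reaction energies get the same walk. The computed step has a -37.5 kcal/mol reaction energy in electronic energy between the separate, relaxed molecules of the two sides at B3LYP-D3(BJ)/def2-SVP in the gas phase. Next I note a -33.2 kcal/mol reaction energy in electronic energy between the separate, relaxed molecules of the two sides at B3LYP/def2-SVP//B3LYP-D3(BJ)/def2-SVP in the gas phase. Then there is a -30.2 kcal/mol reaction energy in electronic energy between the separate, relaxed molecules of the two sides at B3LYP-D3(BJ)/def2-TZVP//B3LYP-D3(BJ)/def2-SVP in the gas phase. I go on to a -37.5 kcal/mol reaction energy in electronic energy between the separate, relaxed molecules of the two sides at M06-2X/def2-TZVP//B3LYP-D3(BJ)/def2-SVP in the gas phase. I close with a -36.1 kcal/mol reaction energy in electronic energy between the separate, relaxed molecules of the two sides at ωB97M-V/def2-TZVP//B3LYP-D3(BJ)/def2-SVP in the gas phase.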